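`O=[C:2]=[CH2:1].COC[C:9]#[CH:6]>>COC[C:9]1=[CH:6][C:2](=O)[CH2:1]1`

`O=[C:2]=[CH2:1].FC(F)[C:9]#[CH:6]>>O=[C:2]1[CH2:1][C:9](C(F)F)=[CH:6]1`

As drawn, from left to right, either reaction is a [2+2] cycloaddition of a ketene with an alkyne to a cyclobutenone.

Same in both: the partner is ketene itself, with C1 as its methylene end and C2 as the carbon that carries the oxygen, and it meets a terminal alkyne whose C6 bears hydrogen and whose C9 bears a substituent. Same bonds in both as well: C1-C9 forms and C2-C6 forms. C1-C2 drops to a single bond, and C6-C9 drops from triple to a double bond. Nothing is cut outright. The changed group is the substituent on C9, so it sits directly on an atom that gains a bond. In the methoxymethyl member that is a methylene carrying a methoxy oxygen; in the difluoromethyl member it is a carbon carrying two fluorines and one hydrogen. Each product is a cyclobutenone, a four-membered ring with a ketone. Note to self: C2 is the ketone carbon there, C1 the ring methylene, C6 and C9 the ends of the ring double bond, with the group still on C9.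

Every barrier below is computed at B3LYP-D3(BJ)/def2-SVP in the gas phase; the zero of both barriers is the separated molecules; no lower barrier is named where the two lie within 1.0 kcal/mol; the geometries come from B3LYP-D3(BJ)/def2-SVP for both kinds of energy, the harmonic frequencies from the same level; the zero-point-corrected energy is the electronic energy plus the zero-point energy of the harmonic vibrations.

For the methoxymethyl member the barrier in electronic energy is 22.1 kcal/mol, for the difluoromethyl member it is 25.9 kcal/mol: the two lie 3.8 kcal/mol apart, and the methoxymethyl member has the lower barrier.

In the zero-point-corrected energy the barrier is 24.1 kcal/mol for the methoxymethyl member and 27.4 kcal/mol for the difluoromethyl member: the methoxymethyl member has the lower barrier, by 3.3 kcal/mol.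

With the change of the kind of energy the methoxymethyl member's barrier moves by +2.0 kcal/mol and the difluoromethyl member's by +1.5 kcal/mol; the gap, the difluoromethyl member's barrier less the methoxymethyl member's, goes from +3.8 kcal/mol to +3.3 kcal/mol: a move of 0.5 kcal/mol.

Among 60 counted pairs that 53 reactions of the class form, barriers move by 0.4 kcal/mol in the median, gaps by 0.2 kcal/mol, each taken without its sign; in eight of ten pairs the gap moves by 0.4 kcal/mol at most; the order that is called in electronic energy, in 50 pairs, stands in the zero-point-corrected energy in 47, is turned round in none and is too close to call in 3; the count takes in this pair too.

When a further pair of the class is taken up, the gap in electronic energy stands for the gap in the zero-point-corrected energy, give or take 0.4 kcal/mol in eight cases of ten; the barriers themselves move at least twice as far: 0.4 kcal/mol in the median against 0.2 kcal/mol; how true the harmonic treatment is lies outside these numbers.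

Worked on this pair: a move of 0.5 kcal/mol, beyond the allowance of 0.4 kcal/mol; the order of the two holds, with the methoxymethyl member the lower in electronic energy as in the zero-point-corrected energy.

How often such an estimate holds was counted on some computed cases of the class; for further cases it may hold less often.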